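I start with what is drawn. One partner is `C[C:9]#[N+:7][O-:3]`: a methyl group sits on C9, C9 is triply bonded to N7, and N7 carries the positive formal charge beside the negative O3. The other partner is `[CH2:1]=[C:5](F)C(=O)OC`. Its C1 is a plain methylene end. Its C5 bears a fluorine and the ester group.

Now the bonds. C9-C1 forms. O3-C5 forms. That gives `COC(=O)[C@]1(F)CC(C)=NO1`, a ring of five atoms as drawn, with fluorine and ester on the carbon next to the ring oxygen. The path with the ester carbonyl s-cis to the reacting double bond is the one I follow.

How high is the climb? The forecaster reasoned that the ester group would pull down the accepting orbital of the alkene and so speed the addition. It thought that the fluorine would make C5 more electrophilic but would also repel the incoming oxygen. The forecaster judged the s-cis arrangement to be the more reactive one for an acrylate, so a low barrier was expected. For the energy of reaction the forecaster argued that pi bonds would be traded for two sigma bonds in an easy ring, so a large release was expected.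

I need a convention before any energy: barriers are counted from the separated molecules; unless something else is named they are given in electronic energy, in the gas phase, at ωB97M-V/def2-TZVP//B3LYP-D3(BJ)/def2-SVP. For this saddle point I get a barrier in electronic energy above the separated molecules at ωB97M-V/def2-TZVP//B3LYP-D3(BJ)/def2-SVP in the gas phase that comes to 11.8 kcal/mol. The blind forecast of 13.0 kcal/mol for the barrier in electronic energy above the separated molecules at ωB97M-V/def2-TZVP//B3LYP-D3(BJ)/def2-SVP in the gas phase was 1.2 kcal/mol too high, which counts as a hit.

Next, the other side of the path. The product lies at a -54.5 kcal/mol reaction energy in electronic energy between the separate, relaxed molecules of the two sides at ωB97M-V/def2-TZVP//B3LYP-D3(BJ)/def2-SVP in the gas phase. On that energy, the blind forecast of -45.0 kcal/mol for the reaction energy in electronic energy between the separate, relaxed molecules of the two sides at ωB97M-V/def2-TZVP//B3LYP-D3(BJ)/def2-SVP in the gas phase was 9.5 kcal/mol too high.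

Now I ask from where I count. The two partners can form a complex before they react. Counted from there, the same saddle point has a barrier in electronic energy above the complex of the two partners at ωB97M-V/def2-TZVP//B3LYP-D3(BJ)/def2-SVP in the gas phase that comes to 17.2 kcal/mol. I check the gap between the two zeros at the geometry's own level: counted from the complex of the two partners the barrier in electronic energy at B3LYP-D3(BJ)/def2-SVP in the gas phase is 7.7 kcal/mol higher than counted from the separated molecules. One caution: in a basis of this size each partner borrows the other's basis functions once the two are close, which lowers the complex and the transition state by a few kcal/mol against the separated molecules (basis-set superposition).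

Then I keep the geometries and change the level. On the geometries optimised at B3LYP-D3(BJ)/def2-SVP, the saddle point's and those of the minima on both sides, the barrier in electronic energy above the separated molecules in the gas phase comes to 6.9 kcal/mol at B3LYP-D3(BJ)/def2-SVP, 10.9 kcal/mol at M06-2X/6-31G(d), 9.1 kcal/mol at PBE0-D3(BJ)/def2-TZVP, 12.4 kcal/mol at ωB97X-D/6-311+G(d,p) and 11.8 kcal/mol at ωB97M-V/def2-TZVP. I take the shifts one at a time. In electronic energy in the gas phase, the change from B3LYP-D3(BJ)/def2-SVP to PBE0-D3(BJ)/def2-TZVP//B3LYP-D3(BJ)/def2-SVP raises the barrier, counted from the separated molecules, by 2.2 kcal/mol. In electronic energy in the gas phase, the change from B3LYP-D3(BJ)/def2-SVP to M06-2X/6-31G(d)//B3LYP-D3(BJ)/def2-SVP raises the barrier, counted from the separated molecules, by 4.0 kcal/mol. And the remaining one: in electronic energy in the gas phase, the change from B3LYP-D3(BJ)/def2-SVP to ωB97X-D/6-311+G(d,p)//B3LYP-D3(BJ)/def2-SVP raises the barrier, counted from the separated molecules, by 5.5 kcal/mol.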